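`COc1ccc(/[CH:7]=[CH:2]/[O:6][CH2:3][C:8]#[CH:9])cc1>>COc1ccc([C@H:7]([CH:9]=[C:8]=[CH2:3])[CH:2]=[O:6])cc1`

`c1ccc(O/[CH:7]=[CH:2]/[O:6][CH2:3][C:8]#[CH:9])cc1>>c1ccc(O[C@@H:7]([CH:9]=[C:8]=[CH2:3])[CH:2]=[O:6])cc1`

The two reactions drawn here belong to one class: read from left to right, each is a propargyl Claisen-type [3,3]-sigmatropic rearrangement to an allene.

The 4-methoxyphenyl member and the phenoxy member differ in one group, the one on C7. In the 4-methoxyphenyl member a carbon of the benzene ring sits directly on C7, and a methoxy group stands on the ring carbon opposite. In the phenoxy member C7 carries an oxygen atom, and that oxygen carries a plain phenyl ring. The rest of each molecule is one chain: C7 is double-bonded to C2, C2 is bonded to the ether oxygen O6, O6 to the methylene carbon C3, C3 to the alkyne carbon C8, and C8 is triple-bonded to the terminal carbon C9. In both reactions the new carbon-carbon bond C7-C9 forms and O6-C3 breaks. In the same step C2-O6 rises to a double bond, C3-C8 rises to a double bond, C7-C2 drops to a single bond and C8-C9 drops to a double bond. The reacting atoms form a ring of six atoms at the transition state. C7, the atom bearing the changed group, is one end of the new bond. Each product is an aldehyde, with C2 as its carbonyl carbon and O6 as its oxygen; C7 carries that aldehyde, the allene C9-C8-C3, a hydrogen and its member's group.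

Which barrier is the lower is said only for gaps over 1.0 kcal/mol; all barriers here are electronic energies from one level, B3LYP-D3(BJ)/def2-SVP; one set of geometries, from the gas phase, serves both media; a barrier means, for both members, the height above the reactant at its lowest located minimum.

The 4-methoxyphenyl member's barrier stands at 26.2 kcal/mol and the phenoxy member's at 24.0 kcal/mol in the gas phase; between the two lies a gap of 2.2 kcal/mol, the phenoxy member being the lower.

For the 4-methoxyphenyl member the barrier in a conductor-like polarizable continuum model of toluene is 26.7 kcal/mol, for the phenoxy member it is 24.4 kcal/mol; the phenoxy member's is the lower by 2.3 kcal/mol.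

From the gas phase to the conductor-like model of toluene the 4-methoxyphenyl member's barrier moves by +0.5 kcal/mol and the phenoxy member's by +0.4 kcal/mol; the gap between the two, counted as the phenoxy member's barrier less the 4-methoxyphenyl member's, changes from -2.2 kcal/mol to -2.3 kcal/mol, by 0.1 kcal/mol.

Across 79 counted pairs of 54 reactions in this class, 0.3 kcal/mol is the median size of a barrier's move and 0.2 kcal/mol that of a gap's; eight of ten gaps move by 0.3 kcal/mol or less; the order that is called in the gas phase, in 64 pairs, stands in the conductor-like model of toluene in 64, is turned round in none and is too close to call in none; this pair is among those counted.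

Turning to a further pair of the class, the estimate of the gap in the conductor-like model of toluene is the gap in the gas phase, to within 0.3 kcal/mol in eight cases of ten; a barrier by itself moves by 0.3 kcal/mol in the median, more than a gap (0.2 kcal/mol) but less than twice as far; these numbers are on the change of medium alone, not on how true the continuum model is.

This pair's gap moves by 0.1 kcal/mol, within the allowance of 0.3 kcal/mol; the order of the two holds, with the phenoxy member the lower in the gas phase as in the conductor-like model of toluene.

How often such an estimate holds was counted on some computed cases of the class; for further cases it may hold less often.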